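Question: for the ring opening `[n:2]1[n:5][cH:8][o:3][cH:6]1>>[N-:2]([N+:5]#[CH:8])[CH:6]=[O:3]`, how high is the barrier, how long is the breaking bond at the saddle point, and where on the path does that saddle point lie?

The forecaster could see the two drawn structures, the bonds that change, the level of theory and the medium. It could see no energy, no length, no bond order and no charge from the calculation. The structures themselves are quickly read. The reactant `[cH:6]1[n:2][n:5][cH:8][o:3]1` is a five-membered ring of two carbons, two adjacent nitrogens and one oxygen. The oxygen O3 is joined to both carbons, C6 and C8. The product `[CH:8]#[N+:5][N-:2][CH:6]=[O:3]` is an open chain in which N2 bears a formal negative charge and N5 a formal positive one. One bond, O3-C8, breaks. In the drawings C8 ends triply bonded to N5, and C6 carries the oxygen as a formyl group.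

The forecaster reasoned that the cyclic stabilisation of the reactant would have to be given up in this step. It reasoned that the open chain, charge-separated and strongly polarised, should be the poorer structure in energy. From that it inferred that the transition state should lie late, with the carbon-oxygen bond already stretched beyond an ordinary single bond. The forecaster thought that the lone pair on N5 would push into the growing multiple bond to C8, and it thought that the emerging formyl group could take up some of the negative charge on N2. In the forecaster's view these two aids would keep the barrier from being higher still. The barrier was nevertheless expected to be high.

Now the calculation, beginning with geometry. As to the course of the path, the path has a single stage, and the saddle point carries a single imaginary frequency of 321i cm-1. The optimised structures have O3-C8 measuring 1.36 Å at the reactant end of the path and O3-C8 measuring 2.31 Å at the transition state. On this distance, the forecast of 2.05 Å for O3-C8 came out 0.26 Å too short.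

The next question is how the electrons have been redistributed at that geometry. A convention comes in at this point: by bond order is meant the Wiberg bond order in the IAO basis, by charge the IAO charge, at B3LYP-D3(BJ)/def2-SVP. The saddle point shows O3-C8 with a bond order of 0.25 at the transition state and N5-C8 with a bond order of 2.32. On the other side of the ring it has C6-N2 with a bond order of 1.24 and O3-C6 with a bond order of 1.68. The two atoms that part can also be followed by their charges. The oxygen appears as O3 with a charge of -0.25 e at the reactant end of the path and as O3 with a charge of -0.42 e at the transition state. The carbon appears as C8 with a charge of 0.14 e at the reactant end of the path and as C8 with a charge of 0.00 e at the transition state. Counted along the breaking bond, O3-C8 stands at 82% of its change in bond order. Regarding the place of the saddle point, the blind forecast that the transition state would be late holds: this is a late transition state.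

The energies remain, and they need their convention: what follows is electronic energy at M06-2X/def2-TZVP on geometries from B3LYP-D3(BJ)/def2-SVP in the gas phase wherever nothing else is named, with each barrier counted from the minimum at the reactant end of the path. The two ends of the path are separated by a reaction energy in electronic energy between the minima at the two ends of the path at M06-2X/def2-TZVP//B3LYP-D3(BJ)/def2-SVP in the gas phase that comes to 40.1 kcal/mol. For the climb to the saddle point the calculation finds a barrier of 50.0 kcal/mol in electronic energy above the minimum at the reactant end of the path at M06-2X/def2-TZVP//B3LYP-D3(BJ)/def2-SVP in the gas phase. The blind forecast of 48.0 kcal/mol for the barrier in electronic energy above the minimum at the reactant end of the path at M06-2X/def2-TZVP//B3LYP-D3(BJ)/def2-SVP in the gas phase came out 2.0 kcal/mol too low, which counts as a hit.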